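Which groups sit on the reacting atoms of `CO/[CH:1]=[CH:5]/[CH:3]=[CH:7]/COC/[CH:8]=[CH:4]/C(F)(F)F>>CO[C@H:1]1[CH:5]=[CH:3][C@H:7]2COC[C@@H:8]2[C@H:4]1C(F)(F)F`? A methoxy group sits on C1, at one end of the chain of four carbons C1, C5, C3, C7. A trifluoromethyl group sits on C4, one carbon of the double bond between C8 and C4. A methylene, an ether oxygen and a second methylene link C7 to C8.

As drawn, from left to right, this step is an intramolecular Diels-Alder reaction.

Which bonds change? C1-C4 forms and C7-C8 forms. C5-C3 rises to a double bond. C1-C5 drops to a single bond, C3-C7 drops to a single bond and C4-C8 drops to a single bond. The product as drawn has a six-membered ring fused to a five-membered ring that holds the ether oxygen.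

What should the barrier be from the structures alone? The forecaster reasoned that the methoxy group would make the diene electron rich and that the trifluoromethyl group would make the dienophile electron poor. It thought the tether would enforce the pairing that the electronics would favour. That match should keep the barrier somewhat below an unactivated intermolecular case. The short tether should cost energy as the chain folds to form the five-membered ring. The trans transition state was thought to pay extra in twist and eclipsing. The trifluoromethyl group should add a further cost next to the methoxy-bearing carbon.

And the energy of the whole step? The forecaster expected a strongly downhill change of two pi bonds into two sigma bonds. It reasoned that lost conjugation of the diene with the methoxy group would offset part of that gain. It expected a further offset from the fused bicycle, with the trifluoromethyl group pressed against a ring substituent.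

How high is the barrier in the calculation? The level is ωB97M-V/def2-TZVP//B3LYP-D3(BJ)/def2-SVP in the gas phase and the energies are given in electronic energy, unless something else is named; a barrier is counted from the reactant at its lowest located minimum. The climb comes to a 26.5 kcal/mol barrier in electronic energy above the reactant at its lowest located minimum at ωB97M-V/def2-TZVP//B3LYP-D3(BJ)/def2-SVP in the gas phase. The blind forecast of 24.0 kcal/mol for the barrier in electronic energy above the reactant at its lowest located minimum at ωB97M-V/def2-TZVP//B3LYP-D3(BJ)/def2-SVP in the gas phase lies 2.5 kcal/mol under the calculated value.

What do other levels give for the same saddle point? Keeping the structures of the saddle point and of the minima on both sides as B3LYP-D3(BJ)/def2-SVP gave them, the barrier in electronic energy above the reactant at its lowest located minimum in the gas phase is 21.3 kcal/mol at B3LYP-D3(BJ)/def2-SVP, 28.6 kcal/mol at B3LYP/6-31G(d), 20.6 kcal/mol at B3LYP-D3(BJ)/6-31G(d), 25.8 kcal/mol at B3LYP-D3(BJ)/def2-TZVP and 26.5 kcal/mol at ωB97M-V/def2-TZVP. Each of three can be set beside the level that made the geometries. To begin, set against B3LYP-D3(BJ)/def2-SVP, B3LYP/6-31G(d)//B3LYP-D3(BJ)/def2-SVP raises the barrier, counted from the reactant at its lowest located minimum, by 7.2 kcal/mol, both in electronic energy in the gas phase. Next, set against B3LYP-D3(BJ)/def2-SVP, B3LYP-D3(BJ)/6-31G(d)//B3LYP-D3(BJ)/def2-SVP moves the barrier, counted from the reactant at its lowest located minimum, by 0.7 kcal/mol, which counts as about the same, both in electronic energy in the gas phase. Then, set against B3LYP-D3(BJ)/def2-SVP, B3LYP-D3(BJ)/def2-TZVP//B3LYP-D3(BJ)/def2-SVP raises the barrier, counted from the reactant at its lowest located minimum, by 4.5 kcal/mol, both in electronic energy in the gas phase.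

What does a continuum medium do? For one solvent, going from the gas phase to a conductor-like polarizable continuum model of acetonitrile at B3LYP-D3(BJ)/def2-SVP, in electronic energy, moves the barrier, counted from the reactant at its lowest located minimum, by 0.3 kcal/mol, which counts as about the same; and going from the gas phase to the SMD (solvation model based on density) continuum model of acetonitrile at B3LYP-D3(BJ)/def2-SVP, in electronic energy, moves the barrier, counted from the reactant at its lowest located minimum, by 0.4 kcal/mol, which counts as about the same. For the other, going from the gas phase to a conductor-like polarizable continuum model of toluene at B3LYP-D3(BJ)/def2-SVP, in electronic energy, moves the barrier, counted from the reactant at its lowest located minimum, by 0.2 kcal/mol, which counts as about the same; and going from the gas phase to the SMD (solvation model based on density) continuum model of toluene at B3LYP-D3(BJ)/def2-SVP, in electronic energy, moves the barrier, counted from the reactant at its lowest located minimum, by 0.1 kcal/mol, which counts as about the same.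

Where does the step lead? The path ends at a reaction energy of -28.7 kcal/mol in electronic energy between the minima at the two ends of the path at ωB97M-V/def2-TZVP//B3LYP-D3(BJ)/def2-SVP in the gas phase. The same two minima show a reaction energy of -23.4 kcal/mol in electronic energy between the minima at the two ends of the path at B3LYP-D3(BJ)/def2-SVP in the gas phase. The two sides apart show a reaction energy of -30.5 kcal/mol in electronic energy between the separate, relaxed molecules of the two sides at ωB97M-V/def2-TZVP//B3LYP-D3(BJ)/def2-SVP in the gas phase. The blind forecast of -32.0 kcal/mol for the reaction energy in electronic energy between the separate, relaxed molecules of the two sides at ωB97M-V/def2-TZVP//B3LYP-D3(BJ)/def2-SVP in the gas phase lies 1.5 kcal/mol under the calculated value and counts as a hit.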